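The bonds that form in `C/[N:7]=[N+:3](\C)[N-:9]C(=O)C(F)(F)F.c1ccc([C:8]#[CH:1])nc1>>C[N:7]1[N:3](C)[N:9](C(=O)C(F)(F)F)[C:8](c2ccccn2)=[CH:1]1` are N7-C1 and N9-C8. None of the drawn bonds breaks: N7-N3 drops to a single bond, and C1-C8 drops to a double bond. N3-N9 is drawn as a single bond on both sides.

One partner is a chain of three nitrogens, N7, N3 and N9, with a methyl group on N7 and another on N3. N7 is joined to N3 by a double bond. N3 bears a formal positive charge, and N9 bears a formal negative charge and carries the trifluoroacetyl group, whose carbonyl carbon stands directly on N9. The molecule as a whole is neutral. The two ends of the chain, N7 and N9, are the atoms that gain a new bond, with N3 between them.

The other partner is an alkyne with the triple bond C1-C8. C1 is the terminal carbon and keeps its hydrogen; C8 stands on a six-membered ring with one ring nitrogen, at the ring carbon next to that nitrogen. No bond of the six-membered ring or of the trifluoroacetyl group stands among the bonds that change.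

The labels fix the orientation: N7, the end with the methyl group, goes to the terminal carbon C1, and N9, the end with the trifluoroacetyl group, goes to C8, the carbon with the six-membered ring.

The drawn product is a ring of five atoms, in the order N7, N3, N9, C8, C1. The formal charges of N3 and N9 are absent from it, and each of the three nitrogens carries three single bonds. The two ring carbons are joined by the double bond C1-C8, with the hydrogen on C1 and the six-membered ring on C8.

At the saddle point of this step the reacting atoms form a ring of five atoms.

No structure was relaxed in a solvent: each number there rests on single points at the gas-phase geometries and is set against the gas phase; energies are electronic, at B3LYP-D3(BJ)/def2-SVP, the barrier counted from the complex of the two partners; 0.5 kcal/mol or less counts as about the same. For this step the calculation finds a barrier of 14.5 kcal/mol in the gas phase. With the conductor-like model, acetonitrile raises the barrier by 0.5 kcal/mol; toluene raises it by 0.3 kcal/mol: both count as about the same as in the gas phase. With SMD, acetonitrile raises the barrier by 0.3 kcal/mol; toluene raises it by 0.1 kcal/mol: both count as about the same as in the gas phase. For each solvent the two continuum models, the conductor-like one and SMD, give barriers within 0.5 kcal/mol of each other. By charge is meant the IAO charge. The labelled atoms are the three nitrogens N7, N3 and N9 of the chain and the two alkyne carbons C8 and C1, and the bonds that change at them are N7-C1 and N9-C8, both new, and N7-N3, C1-C8 and N3-N9, all three present in the reactants. Signs aside, the labelled atoms bear 0.26 e less charge at the transition state than at the reactant end of the path. In every 100 steps computed alike whose labelled atoms bear over 0.10 e less charge, signs aside, at the transition state, acetonitrile in the conductor-like model lowers the barrier in 30, raises it in 35 and leaves it about the same in 35: this step belongs to the 35 with about the same barrier; in SMD acetonitrile leaves this step's barrier about the same.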